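What is the barrier of this step in two kinds of calculation on one set of geometries, where does it stand among the steps of its class, and what allowance does that give for a next step of the class? In the step `C#C[C:4](=[O:1])[CH2:2][OH:7]>>C#C[C@H:4]([OH:1])[CH:2]=[O:7]` an ethynyl group sits on the carbonyl carbon C4, and next to it C2 bears a hydroxyl group through O7 and two hydrogens, one of them H2. The steps of one class all share one pattern of changing bonds between the same elements; in this step a carbon-hydrogen bond forms, a hydrogen-oxygen bond forms, a carbon-hydrogen bond breaks, a hydrogen-oxygen bond breaks, a carbon-oxygen single bond becomes a double bond and a carbon-oxygen double bond becomes a single bond; the members are steps that start from one molecule, taken from two public data sets and computed anew. Membership goes by the changing bonds and by which of them share an atom, not by what else the molecule bears; the largest member has 10 non-hydrogen atoms. The reactant is an open-chain hydroxy ketone, and the product is an isomeric hydroxy aldehyde. Two hydrogens change partner in this step. H2 leaves C2 for C4: C2-H2 breaks and C4-H2 forms. H7 leaves O7 for O1: O7-H7 breaks and O1-H7 forms. O7-C2 rises to a double bond, and C4-O1 drops to a single bond. At the saddle point the reacting atoms form a ring of six atoms: C4, O1, H7, O7, C2 and H2. What is new in the product is an aldehyde group at C2, which bears O7 by a double bond and one hydrogen, and a stereocentre at C4, which bears the former H2, a hydroxyl group through O1 and the ethynyl group. Counted from the minimum at the reactant end of the path: electronic energies, gas phase, geometries from B3LYP-D3(BJ)/def2-SVP throughout. Between B3LYP-D3(BJ)/def2-SVP and ωB97M-V/def2-TZVP this step's barrier moves by +3.3 kcal/mol: from 42.8 kcal/mol to 46.1 kcal/mol. In its class, 80 steps computed alike, the same change comes to +3.2 kcal/mol in the median and to between +1.9 kcal/mol and +5.4 kcal/mol in eight of ten: this step lies inside that span. For a next step computed alike expect the barrier at ωB97M-V/def2-TZVP within 2.2 kcal/mol of its barrier at B3LYP-D3(BJ)/def2-SVP plus the class's median: of the steps counted, eight of ten or more bear that out. With nothing added this step's barriers at B3LYP-D3(BJ)/def2-SVP and at ωB97M-V/def2-TZVP lie 3.3 kcal/mol apart; once the median is added the distance is 0.1 kcal/mol (the sum: 46.0 kcal/mol): within the allowance. This step belongs to the 80 steps counted.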